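`N#C[C:1]([CH:7]=[CH2:3])=[CH2:8].COC(=O)[CH:2]=[CH2:6]`

Start with the bonds, and keep your eye on the labels. Two new bonds have to be made: C3-C6 forms and C8-C2 forms. Three double bonds as drawn have to give way: C3-C7 drops to a single bond, C1-C8 drops to a single bond, and C6-C2 drops to a single bond. In exchange, C7-C1 rises to a double bond. Where do these atoms sit? Look at the four-carbon partner, `N#C[C:1]([CH:7]=[CH2:3])=[CH2:8]`. C3 and C8 are its two methylene ends, C7 and C1 are the inner carbons, and C1 carries the cyano group. The other partner is `COC(=O)[CH:2]=[CH2:6]`. Here C6 is the methylene end and C2 carries the ester group. Put the two together and you get `COC(=O)[C@@H:2]1[CH2:8][C:1](C#N)=[CH:7][CH2:3][CH2:6]1`, a six-membered carbocycle in which C2, with its ester, is bonded to C8, and C8 is bonded to the cyano-bearing C1.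

What does the saddle point look like? The reacting atoms C1, C7, C3, C6, C2 and C8 form a ring of six atoms there, and the arrangement is endo. The saddle point and the minima on both sides were optimised at B3LYP-D3(BJ)/def2-SVP, and every other level you will hear about is a single point on those same geometries.

Now you can ask the questions that a drawing leaves open. How high is the barrier? How much energy does the ring closure give back? And how does each number move when the level changes?

A word on bookkeeping: what follows is electronic energy at B3LYP-D3(BJ)/def2-SVP in the gas phase wherever nothing else is named, with each barrier counted from the separated molecules. The calculation gives a barrier of 8.2 kcal/mol in electronic energy above the separated molecules at B3LYP-D3(BJ)/def2-SVP in the gas phase. For the whole step it gives a reaction energy of -49.4 kcal/mol in electronic energy between the separate, relaxed molecules of the two sides at B3LYP-D3(BJ)/def2-SVP in the gas phase.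

Keep the functional and change the basis set. What happens? You now get a barrier of 12.7 kcal/mol in electronic energy above the separated molecules at B3LYP-D3(BJ)/def2-TZVP//B3LYP-D3(BJ)/def2-SVP in the gas phase. Against the geometry's own level, going from B3LYP-D3(BJ)/def2-SVP to B3LYP-D3(BJ)/def2-TZVP//B3LYP-D3(BJ)/def2-SVP, in electronic energy in the gas phase, raises the barrier, counted from the separated molecules, by 4.4 kcal/mol. The companion number for the whole step is a reaction energy of -41.1 kcal/mol in electronic energy between the separate, relaxed molecules of the two sides at B3LYP-D3(BJ)/def2-TZVP//B3LYP-D3(BJ)/def2-SVP in the gas phase.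

Next functional, starting again with the split-valence basis. The calculation gives a barrier of 11.1 kcal/mol in electronic energy above the separated molecules at M06-2X/def2-SVP//B3LYP-D3(BJ)/def2-SVP in the gas phase. As for the shift, going from B3LYP-D3(BJ)/def2-SVP to M06-2X/def2-SVP//B3LYP-D3(BJ)/def2-SVP, in electronic energy in the gas phase, raises the barrier, counted from the separated molecules, by 2.9 kcal/mol. With the triple-zeta basis the same functional gives a barrier of 14.4 kcal/mol in electronic energy above the separated molecules at M06-2X/def2-TZVP//B3LYP-D3(BJ)/def2-SVP in the gas phase. Here going from B3LYP-D3(BJ)/def2-SVP to M06-2X/def2-TZVP//B3LYP-D3(BJ)/def2-SVP, in electronic energy in the gas phase, raises the barrier, counted from the separated molecules, by 6.2 kcal/mol.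

Two range-separated functionals remain. For one of them, going from B3LYP-D3(BJ)/def2-SVP to ωB97X-D/def2-SVP//B3LYP-D3(BJ)/def2-SVP, in electronic energy in the gas phase, raises the barrier, counted from the separated molecules, by 4.6 kcal/mol. For the other, going from B3LYP-D3(BJ)/def2-SVP to ωB97M-V/def2-SVP//B3LYP-D3(BJ)/def2-SVP, in electronic energy in the gas phase, raises the barrier, counted from the separated molecules, by 3.5 kcal/mol.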